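The forecaster pictured a thermal, uncatalysed cycloaddition between a ketene and an aldehyde. Here partner A is `CC[C:4](C)=[C:2]=O`, which bears C2 and C4, and partner B is `CC(C)[CH:8]=[O:1]`, which bears O1 and C8. C4-C8 forms, and C2-O1 forms as well. The product is drawn with a four-membered ring. C4 carries an ethyl and a methyl group, and C8 carries an isopropyl group.

How should the two new bonds share the work? The forecaster reasoned that the two pi systems of the ketene would be orthogonal. The forecaster reasoned that the two bonds would therefore not form in step. The forecaster thought that C2 would be strongly electrophilic, and that the lone pair of O1 would engage it readily. C2-O1 was expected to be well formed at the saddle point. C4-C8 was expected to stay long, since C8 would have to reach C4 through the other pi plane. The forecaster inferred one distance for each of these two bonds from that picture.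

What height should the barrier have? The forecaster thought that the ethyl and methyl groups on C4 would ease the addition of O1 somewhat, which is probably mistaken, since such groups tend to hinder a nucleophile's attack at C2. They should also obstruct the approach of C8. The isopropyl group on C8 should make the aldehyde carbon less electrophilic and harder to reach. The forecaster reasoned that no acid would activate the aldehyde, and that no solvent would ease the separation of charge. The forecaster inferred a figure for the barrier from these points.

What should the transition state look like as a whole? The forecaster judged that the ring would be only partly established there. The forecaster concluded that the transition state would be central.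

Now the calculation. Is there an intermediate on the way? The path runs in one stage. Its saddle point is the structure to measure.

The optimised structure has C4-C8 measuring 2.35 Å at the transition state. The forecast of 2.35 Å for C4-C8 is exactly the calculated value and counts as a hit. The same structure also has C2-O1 measuring 1.83 Å. The forecast of 1.85 Å for C2-O1 is 0.02 Å longer than the calculated value and counts as a hit. Next to these stand C4-C8 measuring 1.56 Å at the product end of the path and C2-O1 measuring 1.36 Å.

What does it cost to bring the two molecules into that geometry? What follows is electronic energy at ωB97M-V/def2-TZVP on geometries from B3LYP-D3(BJ)/def2-SVP in the gas phase wherever nothing else is named, with each barrier counted from the separated molecules. The electronic distortion energy of partner B at B3LYP-D3(BJ)/def2-SVP in the gas phase, 7.9 kcal/mol, is smaller than that of partner A, 21.9 kcal/mol. Against these costs stands an electronic interaction energy of -8.0 kcal/mol between the two distorted partners at the transition state at B3LYP-D3(BJ)/def2-SVP in the gas phase. The climb then comes out as a barrier in electronic energy above the separated molecules at B3LYP-D3(BJ)/def2-SVP in the gas phase that comes to 21.7 kcal/mol. The second figure for the same climb is a barrier in electronic energy above the separated molecules at ωB97M-V/def2-TZVP//B3LYP-D3(BJ)/def2-SVP in the gas phase that comes to 25.1 kcal/mol. The blind forecast of 31.0 kcal/mol for the barrier in electronic energy above the separated molecules at ωB97M-V/def2-TZVP//B3LYP-D3(BJ)/def2-SVP in the gas phase lies 5.9 kcal/mol over the calculated value.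

What does the whole step yield? The calculation records a -36.2 kcal/mol reaction energy in electronic energy between the separate, relaxed molecules of the two sides at ωB97M-V/def2-TZVP//B3LYP-D3(BJ)/def2-SVP in the gas phase.

Which pair of frontier orbitals sits closer? The gap from the HOMO of partner B to the LUMO of partner A at B3LYP-D3(BJ)/def2-SVP, 6.1 eV, is larger than the gap from the HOMO of partner A to the LUMO of partner B at B3LYP-D3(BJ)/def2-SVP, 5.2 eV.

Last comes the look of the saddle point. By bond order is meant the Wiberg bond order in the IAO basis, by charge the IAO charge, at B3LYP-D3(BJ)/def2-SVP. The two forming bonds show a C4-C8 bond order of 0.29 at the transition state and a C2-O1 bond order of 0.41. The two old bonds show a C4-C2 bond order of 1.35 and a C8-O1 bond order of 1.41. C4-C8 stands at 30% of its change in bond order, and C2-O1 stands at 38% of its change in bond order. The two forming bonds have made 34% of their change in bond order on average, alongside a synchronicity of 0.88 at the transition state. The blind forecast that the transition state would be central does not hold: the saddle point is early.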